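`CO/[CH:1]=[CH:9]/[CH:6]=[CH:8]/C.FC(F)[CH:3]=[O:7]`

Notes on one swap at C1. Two dienes, one aldehyde. The first diene, `CO/[CH:1]=[CH:9]/[CH:6]=[CH:8]/C`, has a methoxy group on C1 and a methyl group on C8, its two ends. The second, `C/[CH:8]=[CH:6]/[CH:9]=[CH:1]/CO`, has a hydroxymethyl group on C1 and again a methyl group on C8. The aldehyde `FC(F)[CH:3]=[O:7]` is the same molecule in both members, with a difluoromethyl group on the carbonyl carbon C3.

Reading the drawing: C1-C3 forms, C8-O7 forms, C1-C9, C6-C8 and C3-O7 drop to single bonds, and C9-C6 rises to a double bond. The methoxy product `CO[C@H:1]1[CH:9]=[CH:6][C@@H:8](C)[O:7][C@H:3]1C(F)F` is a ring of six atoms: C1, C9, C6, C8, O7 and C3. The varied group therefore sits directly on an atom that gains a bond. In one member an oxygen is bonded to C1, and in the other a methylene stands between C1 and the hydroxyl.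

The forecaster reasoned that the methoxy oxygen would pull electron density inductively from a carbon turning saturated. It thought the lift given to the diene's filled orbital would be poorly used at C1. The hydroxymethyl group should be a weak donor with little inductive penalty. Its hydroxyl hydrogen might reach a fluorine or the aldehyde oxygen, a contact open to that member alone. The forecaster concluded that the hydroxymethyl member would have the lower barrier, and it guessed a size for the gap.

Unless something else is named, barriers are counted from the separated molecules and given in electronic energy, in the gas phase, at ωB97M-V/def2-TZVP//B3LYP-D3(BJ)/def2-SVP. On the direction: the blind forecast that the hydroxymethyl member would have the lower barrier holds: the barrier in electronic energy above the separated molecules at ωB97M-V/def2-TZVP//B3LYP-D3(BJ)/def2-SVP in the gas phase for the methoxy member, 20.5 kcal/mol, is higher than that for the hydroxymethyl member, 14.9 kcal/mol. The blind forecast of 2.0 kcal/mol for the gap by which the hydroxymethyl member would lie below the other, both barriers taken in electronic energy above the separated molecules at ωB97M-V/def2-TZVP//B3LYP-D3(BJ)/def2-SVP in the gas phase, came out 3.6 kcal/mol too small. With the hydroxymethyl group on C1, the barrier in electronic energy above the separated molecules at ωB97M-V/def2-TZVP//B3LYP-D3(BJ)/def2-SVP in the gas phase of the hydroxymethyl member lies 5.6 kcal/mol below that of the methoxy member.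

Now the transition states, one bond at a time, starting from the atom that carries the swap. By bond order is meant the Wiberg bond order in the IAO basis, by charge the IAO charge, at B3LYP-D3(BJ)/def2-SVP. The bond to ask about here is C1-C3, and the question widens to the atoms of the other new bond. The two members are about the same in the share of its change in bond order that C1-C3 has made, the charge on C8 and the charge on O7, all at the transition state.

At the other end of the diene, C8-O7 has covered 38% of the way to its product bond order at the transition state of the methoxy member, and C8-O7 has covered 33% of the way to its product bond order at the transition state of the hydroxymethyl member.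

Next, the two carbons of the new carbon-carbon bond. For the atom that carries the group, the charge on C1 at the transition state of the methoxy member, 0.06 e, is more positive than that at the transition state of the hydroxymethyl member, -0.15 e. Its partner across the new bond is the carbonyl carbon: the charge on C3 at the transition state of the methoxy member, 0.09 e, is more negative than that at the transition state of the hydroxymethyl member, 0.12 e.

On the place of the saddle point along the path, the transition state is central in both members.

Where the step ends: the reaction energy in electronic energy between the separate, relaxed molecules of the two sides at ωB97M-V/def2-TZVP//B3LYP-D3(BJ)/def2-SVP in the gas phase for the methoxy member, -29.9 kcal/mol, is higher than that for the hydroxymethyl member, -34.5 kcal/mol.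

Finally, a second pair of barriers: the barrier in electronic energy above the separated molecules at B3LYP-D3(BJ)/def2-SVP in the gas phase for the methoxy member, 13.4 kcal/mol, is higher than that for the hydroxymethyl member, 7.5 kcal/mol.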